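Question: what does difluorocarbene do to the triple bond of an alkyne that bears an ester group, and how high is the barrier of that step?

The drawn reaction is `[F:5][C:7][F:9].CC[C:8]#[C:4]C(=O)OC>>CC[C:8]1=[C:4](C(=O)OC)[C@:7]1([F:5])[F:9]`. On the left, C7 carries the two fluorine atoms F5 and F9 and no other substituent, so it has two bonds and no formal charge as drawn. The other reactant is an internal alkyne: C8 bears an ethyl group, C4 bears the methyl ester group through the carbonyl carbon, and C8 and C4 are joined by the triple bond. Neither alkyne carbon carries a hydrogen. The two ends of the triple bond differ, with an alkyl group on one and a carbonyl carbon on the other. On the right stands one molecule, and every atom of both reactants is in it. The product as drawn holds a three-membered ring, a cyclopropene. Its ring atoms are C7, C8 and C4. C7 now has four bonds, to F5, F9, C8 and C4. Setting the two sides against each other gives the changes. C7-C8 forms and C7-C4 forms, so the one carbon C7 is bonded to both alkyne carbons. C8-C4 is a triple bond on the left and a double bond on the right. C8 keeps its ethyl group and C4 keeps its ester group, and both groups stand on the double bond of the ring. No bond breaks as drawn.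

Each number in a solvent rests on single points at the gas-phase geometries, in electronic energy at B3LYP-D3(BJ)/def2-SVP, and is set against the gas phase; the barrier is counted from the complex of the two partners; up to 0.5 kcal/mol counts as about the same. For this addition the calculation gives a barrier of 7.9 kcal/mol in the gas phase. Acetonitrile raises the barrier by 0.6 kcal/mol in the conductor-like model and lowers it by 0.1 kcal/mol in SMD: the second counts as about the same as in the gas phase. Toluene raises the barrier by 0.4 kcal/mol in the conductor-like model and lowers it by 0.5 kcal/mol in SMD: both count as about the same as in the gas phase. Acetonitrile and toluene leave the barrier about where the other does, 0.2 kcal/mol apart, both in the conductor-like model. Charges are IAO charges. The labelled atoms are the carbene carbon C7, its fluorines F5 and F9, and the alkyne carbons C8 and C4, and the bonds that change at them as drawn are C7-C8 and C7-C4, which form, and C8-C4, a triple bond on the left and a double bond on the right. Signs aside, the labelled atoms bear about as much charge at the transition state as at the reactant end of the path. Of every 100 steps computed alike whose labelled atoms bear about as much charge, signs aside, at the transition state, acetonitrile in the conductor-like model lowers the barrier in 51, leaves it about the same in 33 and raises it in 16: this step is one of the 16 with the higher barrier; in SMD acetonitrile leaves this step's barrier about the same.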